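`C/[CH:8]=[CH:9]\[CH:5]=[CH2:2].CC(=O)OC[CH:7]=[O:1]`

Four aldehydes meet one diene here, `[CH2:2]=[CH:5]/[CH:9]=[CH:8]\C`. Its two ends are C2, a methylene end, and C8, which carries a methyl group. The partner in each case has an aldehyde carbon, C7, double-bonded to O1, and the one thing that varies is the group on C7. The acetoxymethyl member is drawn as `C/[CH:8]=[CH:9]\[CH:5]=[CH2:2].CC(=O)OC[CH:7]=[O:1]>>CC(=O)OC[C@H:7]1[CH2:2][CH:5]=[CH:9][C@H:8](C)[O:1]1`. In all four, two bonds form, C2-C7 and C8-O1, and a six-membered ring closes with O1 in it. C2-C5 drops to a single bond, C9-C8 drops to a single bond, C7-O1 drops to a single bond and C5-C9 rises to a double bond.

The atom bound to C7 is a carbon in every member, and what that carbon carries tells the partners apart. In the acetoxymethyl partner, `CC(=O)OC[CH:7]=[O:1]`, it is a methylene carbon with one ester oxygen. In the difluoromethyl partner, `[O:1]=[CH:7]C(F)F`, it carries two fluorine atoms and a hydrogen. In the 1,3-dioxolan-2-yl partner, `[O:1]=[CH:7]C1OCCO1`, it is a ring carbon with two ring oxygens and a hydrogen. In the oxazol-2-yl partner, `[O:1]=[CH:7]c1ncco1`, it is a ring carbon between oxygen and nitrogen, in a five-membered ring drawn with two double bonds, and it carries no hydrogen. Three members have a saturated carbon next to C7, and the oxazol-2-yl member has an unsaturated one. Among the three, the difluoromethyl and 1,3-dioxolan-2-yl members have two atoms other than carbon on that saturated carbon, and the acetoxymethyl member has one.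

The forecaster reasoned that the barrier would depend on how low the empty orbital of the carbonyl lay. It thought that a stronger pull of electron density away from C7 would give a lower barrier. The forecaster expected that the two fluorine atoms would exert the strongest pull and give the lowest barrier. The forecaster judged that the oxazol-2-yl member would come second, since conjugation would lower the empty orbital but also slightly stabilize the starting aldehyde. The forecaster reasoned that the two oxygens of the 1,3-dioxolan-2-yl group would exert a moderate pull and place it third. The forecaster expected that the single ester oxygen of the acetoxymethyl group would exert the weakest pull and give the highest barrier.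

The barriers are the first numbers to ask for. Energies are given in electronic energy at ωB97M-V/def2-TZVP//B3LYP-D3(BJ)/def2-SVP in the gas phase and a barrier is counted from the separated molecules, unless something else is named. On the order of the four, the blind forecast that the barriers would rise in the order the difluoromethyl member, the oxazol-2-yl member, the 1,3-dioxolan-2-yl member and the acetoxymethyl member does not hold: in rising order of the barrier in electronic energy above the separated molecules at ωB97M-V/def2-TZVP//B3LYP-D3(BJ)/def2-SVP in the gas phase: the difluoromethyl member, 22.2 kcal/mol, and the 1,3-dioxolan-2-yl member, 22.9 kcal/mol, about the same; the oxazol-2-yl member, 25.3 kcal/mol, and the acetoxymethyl member, 26.1 kcal/mol, about the same. The spread of these values is a range of 3.9 kcal/mol between the lowest and the highest value of the barrier in electronic energy above the separated molecules at ωB97M-V/def2-TZVP//B3LYP-D3(BJ)/def2-SVP in the gas phase in the series. The companion figure is a range of 4.1 kcal/mol between the lowest and the highest value of the barrier in electronic energy above the separated molecules at B3LYP-D3(BJ)/def2-SVP in the gas phase in the series.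

Next come the bonds themselves. The bond orders are of Wiberg's kind, in the IAO basis and the charges are IAO charges, at B3LYP-D3(BJ)/def2-SVP. How far have C2-C7 and C8-O1 come at each transition state? Take the acetoxymethyl member: C2-C7 has made 46% of its change in bond order at the transition state of the acetoxymethyl member, and C8-O1 has made 33% of its change in bond order. With the oxazol-2-yl group on C7, C2-C7 has made 43% of its change in bond order at the transition state of the oxazol-2-yl member, and C8-O1 has made 37% of its change in bond order. In the 1,3-dioxolan-2-yl member, C2-C7 has made 47% of its change in bond order at the transition state of the 1,3-dioxolan-2-yl member, and C8-O1 has made 30% of its change in bond order. At the transition state of the 1,3-dioxolan-2-yl member, C2-C7 is further along than C8-O1. The difluoromethyl member completes the set: C2-C7 has made 45% of its change in bond order at the transition state of the difluoromethyl member, and C8-O1 has made 30% of its change in bond order. The transition state of the acetoxymethyl member is early, the transition state of the difluoromethyl member is early and the transition state of the 1,3-dioxolan-2-yl member is early. The transition state of the oxazol-2-yl member is central.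

C7 bears the varying group, and its charge can be compared across the members. In rising order of the charge on C7 at the transition state: the 1,3-dioxolan-2-yl member, 0.14 e, and the difluoromethyl member, 0.14 e, and the oxazol-2-yl member, 0.14 e, about the same; the acetoxymethyl member, 0.17 e.

Now the reaction energies of the four. In rising order of the reaction energy in electronic energy between the separate, relaxed molecules of the two sides at ωB97M-V/def2-TZVP//B3LYP-D3(BJ)/def2-SVP in the gas phase: the difluoromethyl member, -35.5 kcal/mol; the 1,3-dioxolan-2-yl member, -34.0 kcal/mol; the oxazol-2-yl member, -30.5 kcal/mol, and the acetoxymethyl member, -30.3 kcal/mol, about the same. Does the reaction energy go along with the barrier here? Among the four members, in every pair that differs in both, the lower barrier in electronic energy above the separated molecules at ωB97M-V/def2-TZVP//B3LYP-D3(BJ)/def2-SVP in the gas phase goes with the lower reaction energy between the separate, relaxed molecules of the two sides.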